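`COc1cccc([CH2:9][CH2:3][O:7][C:5](SC)=[S:6])c1>>COc1cccc([CH:9]=[CH2:3])c1.CS[C:5](=[O:7])[SH:6]`

`CS[C:5](=[S:6])[O:7][CH2:3][CH2:9]CC#N>>CS[C:5]([SH:6])=[O:7].N#CC[CH:9]=[CH2:3]`

Each of the two reactions drawn here, read from left to right, is a Chugaev elimination.

A single group separates the two structures: C9 carries a 3-methoxyphenyl ring in the 3-methoxyphenyl member and a cyanomethyl group in the cyanomethyl member. Each starting material is a methyl xanthate of a primary alcohol. Reading along the chain, C9 is a methylene carbon holding H9, C3 is the methylene next to it, and C3 is tied to O7. O7 sits on the thiocarbonyl carbon C5, which has S6 double-bonded to it and also bears a methylthio group.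

The bond changes are the same in both members. The H9-S6 bond forms; the H9-C9 bond and the C3-O7 bond break. C9-C3 rises to a double bond, O7-C5 rises to a double bond, and C5-S6 drops to a single bond. At the transition state the reacting atoms H9, C9, C3, O7, C5 and S6 form a ring of six atoms.

The changed group stands on C9 itself, an atom that loses its bond to H9. In the 3-methoxyphenyl member the ring joins C9 directly, and the methoxy group sits meta to that link. In the cyanomethyl member a methylene joins C9, and the cyano group sits on that methylene.

The products are a terminal alkene, a substituted styrene in the 3-methoxyphenyl member and allyl cyanide in the cyanomethyl member, and one sulfur compound common to both: C5 double-bonded to O7, holding the methylthio group and S6, with the former H9 on S6.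

A barrier means, for both members, the height above the reactant at its lowest located minimum; the level B3LYP-D3(BJ)/def2-SVP and the gas phase apply to every barrier here; gaps of 1.0 kcal/mol or less are left uncalled; both kinds of energy rest on the geometries computed at B3LYP-D3(BJ)/def2-SVP, and the harmonic frequencies are computed there too; a free energy here means 298.15 K and an ideal gas at 1 atm for every molecule. In electronic energy one finds a barrier of 37.8 kcal/mol for the 3-methoxyphenyl member and of 41.0 kcal/mol for the cyanomethyl member, a gap of 3.2 kcal/mol with the 3-methoxyphenyl member as the lower. The 3-methoxyphenyl member's barrier stands at 32.8 kcal/mol and the cyanomethyl member's at 35.1 kcal/mol in free energy; the 3-methoxyphenyl member's is the lower by 2.3 kcal/mol. The barriers move by -5.0 kcal/mol for the 3-methoxyphenyl member and by -5.9 kcal/mol for the cyanomethyl member between electronic energy and free energy; the gap, the cyanomethyl member's barrier less the 3-methoxyphenyl member's, goes from +3.2 kcal/mol to +2.3 kcal/mol: a move of 0.9 kcal/mol. Over 124 counted pairs, made of 141 reactions of this class, a gap moves by 0.7 kcal/mol in the median where a barrier moves by 5.1 kcal/mol (sizes alone), and by 1.4 kcal/mol or less in eight pairs of ten; of the 86 pairs whose gap is called in electronic energy, the order in free energy is the same in 70, the reverse in none and too close to call in 16; this pair is among those counted. Turning to a further pair of the class, carry the gap over from electronic energy to free energy unchanged and allow 1.4 kcal/mol, which covers eight cases of ten; a single barrier is another matter: its median move, 5.1 kcal/mol, is at least twice the gap's, 0.7 kcal/mol; these numbers leave aside how near the harmonic treatment comes to the truth. For this pair the gap's move is 0.9 kcal/mol: within the 1.4 kcal/mol that covers eight cases of ten; the 3-methoxyphenyl member has the lower barrier in electronic energy and in free energy alike: the order holds.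

How often such an estimate holds was counted on some computed cases of the class; for further cases it may hold less often.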